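Question: for the step `C[N+:1]([C-:8](c1cc(F)cc(F)c1)[CH:5]=[CH2:3])=[CH2:6]>>C[N:1]1[C:8](c2cc(F)cc(F)c2)=[CH:5][CH2:3][CH2:6]1`, which bonds change between which labelled atoms, and how far does its barrier depend on the method of calculation?

As drawn, from left to right, this step is a 1,5-electrocyclisation of a C-vinyl azomethine ylide.

C6-C3 is the one bond to be made, and no bond is broken outright. C8-C5 rises to a double bond. N1-C6 drops to a single bond, and C5-C3 drops to a single bond.

The reactant is an open chain of five heavy atoms, running C6, N1, C8, C5, C3, and both ends of this chain, C6 and C3, are methylene carbons. C6 is double-bonded to N1. N1 carries the formal positive charge and a methyl group, and it is singly bonded to C8. C8 carries the formal negative charge and two carbon substituents. One is a phenyl ring with a fluorine atom at each of its two meta positions. The other is the vinyl group, in which C5 bears one hydrogen and is double-bonded to C3. The two formal charges stand on neighbouring atoms, N1 and C8, and the molecule as a whole is neutral.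

The product is an uncharged molecule with a new five-membered ring that holds the nitrogen. Within that ring, C8 now bears the fluorinated phenyl ring and its double bond to C5, C3 and C6 are saturated methylene carbons, and N1 has three single bonds, one of them to the methyl group.

Geometries from B3LYP-D3(BJ)/def2-SVP; on them electronic energies in the gas phase, barriers from the reactant at its lowest located minimum. This step's barrier is 11.2 kcal/mol at M06-2X/def2-TZVP and 9.1 kcal/mol at ωB97M-V/def2-TZVP: it moves by -2.1 kcal/mol. Among the 93 steps of its class computed alike the median move is -1.6 kcal/mol; between -2.4 kcal/mol and -1.4 kcal/mol lie eight of ten: this step lies inside that span. In eight of ten or more of these steps the class's median, added to the barrier at M06-2X/def2-TZVP, gave the barrier at ωB97M-V/def2-TZVP to within 0.8 kcal/mol: on a next step of the class computed alike allow for that much. This step's own sum, 9.6 kcal/mol, misses its barrier at ωB97M-V/def2-TZVP by 0.5 kcal/mol: within the allowance; without the median added the miss is 2.1 kcal/mol; this step is one of the 93 steps counted.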